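`Cl[C:2]1=[CH:7]C[CH:4]=[CH:6]1.FC(F)[CH:3]=[O:5]`

Notes to self, for later. C3 carries the difluoromethyl group and is double-bonded to O5. In the ring partner, chlorine sits on C2, an inner carbon of the diene, bonded to C7 and C6. The diene ends are C7 and C4, and a methylene group links them. The reaction as drawn: `Cl[C:2]1=[CH:7]C[CH:4]=[CH:6]1.FC(F)[CH:3]=[O:5]>>FC(F)[C@H:3]1[C@H:7]2C[C@H:4]([CH:6]=[C:2]2Cl)[O:5]1`.

The step drawn here, read from left to right, is a hetero-Diels-Alder reaction of a diene with a heterodienophile.

Two bonds form: C7-C3 and C4-O5. C3-O5 drops to a single bond, C7-C2 drops to a single bond, C6-C4 drops to a single bond, and C2-C6 rises to a double bond. In the product, C3, C7, C2, C6, C4 and O5 make a six-membered ring, and chlorine stays on C2. The transition state on this path is exo, and its reacting atoms form a ring of six atoms.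

What should the structures alone lead one to expect? The forecaster reasoned that the difluoromethyl group would pull electron density from the carbonyl and make the aldehyde a good partner for the diene. It reasoned that the chlorine on C2 should raise the barrier only slightly. The forecaster argued that trading the strong carbon-oxygen double bond for a single bond would still exact a real price in the barrier. The forecaster judged that this trade would also keep the energy released in check, though the reaction should still run downhill.

Time for energies. Unless something else is named, an energy here is an electronic energy at ωB97M-V/def2-TZVP on geometries from B3LYP-D3(BJ)/def2-SVP in the gas phase and a barrier is counted from the separated molecules. For this saddle point, the calculation gives a barrier of 13.4 kcal/mol above the separated molecules, in electronic energy at ωB97M-V/def2-TZVP//B3LYP-D3(BJ)/def2-SVP in the gas phase.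

The blind forecast of 21.0 kcal/mol for the barrier in electronic energy above the separated molecules at ωB97M-V/def2-TZVP//B3LYP-D3(BJ)/def2-SVP in the gas phase was 7.6 kcal/mol too high.

Now the climb, one kind of energy at a time, starting from that bare electronic value. Next on the ladder comes a barrier of 15.8 kcal/mol above the separated molecules, in electronic energy with zero-point energy at ωB97M-V/def2-TZVP//B3LYP-D3(BJ)/def2-SVP in the gas phase. One rung on stands a barrier of 14.8 kcal/mol above the separated molecules, in enthalpy at ωB97M-V/def2-TZVP//B3LYP-D3(BJ)/def2-SVP in the gas phase. The following rung holds a barrier of 29.5 kcal/mol above the separated molecules, in free energy (harmonic, 1 atm) at ωB97M-V/def2-TZVP//B3LYP-D3(BJ)/def2-SVP in the gas phase. A second handling of the low modes brings a barrier of 29.8 kcal/mol above the separated molecules, in free energy (low modes after Grimme, 1 atm) at ωB97M-V/def2-TZVP//B3LYP-D3(BJ)/def2-SVP in the gas phase.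

The standard state of a free energy for dissolved species is the reference concentration at which each species is counted, a mole in every litre. On that footing the ladder has a barrier of 27.6 kcal/mol above the separated molecules, in free energy (harmonic, 1 M) at ωB97M-V/def2-TZVP//B3LYP-D3(BJ)/def2-SVP in the gas phase. Its last rung is a barrier of 27.9 kcal/mol above the separated molecules, in free energy (low modes after Grimme, 1 M) at ωB97M-V/def2-TZVP//B3LYP-D3(BJ)/def2-SVP in the gas phase.

Last, where the step leads. The path ends with a reaction energy that comes to -14.2 kcal/mol between the minima at the two ends of the path, in electronic energy at ωB97M-V/def2-TZVP//B3LYP-D3(BJ)/def2-SVP in the gas phase. The same two ends show a reaction energy that comes to -9.9 kcal/mol between the minima at the two ends of the path, in electronic energy at B3LYP-D3(BJ)/def2-SVP in the gas phase. The calculation also has a reaction energy that comes to -18.7 kcal/mol between the separate, relaxed molecules of the two sides, in electronic energy at ωB97M-V/def2-TZVP//B3LYP-D3(BJ)/def2-SVP in the gas phase.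

The blind forecast of -13.0 kcal/mol for the reaction energy in electronic energy between the separate, relaxed molecules of the two sides at ωB97M-V/def2-TZVP//B3LYP-D3(BJ)/def2-SVP in the gas phase was 5.7 kcal/mol too high.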